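`C[CH:8]=[CH2:2].N[NH:1][CH:4]=O`

Look at the ring in which the bonds change: at the saddle point the reacting atoms N1, C4, C2 and C8 form a ring of four atoms. You can read the step straight off the structures. The alkene `[CH2:2]=[CH:8]C` brings C8, which carries the methyl group, and the methylene end C2. The other molecule, `N[NH:1][CH:4]=O`, brings N1, bonded to an amino group on one side and to the formyl carbon C4 on the other. What has to happen to reach `C[CH:8]([CH2:2][CH:4]=O)[NH:1]N`? C2-C4 forms. C8-N1 forms as well. N1-C4 breaks, and C8-C2 drops to a single bond. The whole step, with its labels, is `C[CH:8]=[CH2:2].N[NH:1][CH:4]=O>>C[CH:8]([CH2:2][CH:4]=O)[NH:1]N`.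

The saddle point and the minima on both sides were optimised at B3LYP-D3(BJ)/def2-SVP, and every other level here is a single point on those geometries. That leaves you with two questions. How high is the barrier of this step? And by how much does the number differ when another level is applied to the same structures?

A convention comes before any energy: unless something else is named, an energy here is an electronic energy at B3LYP-D3(BJ)/def2-SVP in the gas phase, and a barrier is counted from the separated molecules. Now the barriers, one level after another: with the saddle point and the minima on both sides kept as optimised at B3LYP-D3(BJ)/def2-SVP, the barrier in electronic energy above the separated molecules in the gas phase comes to 48.5 kcal/mol at B3LYP-D3(BJ)/def2-SVP, 54.3 kcal/mol at B3LYP/def2-SVP and 52.0 kcal/mol at ωB97M-V/def2-TZVP.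

What does each of the two other levels do, held against the geometry's own? Take the one without the dispersion term: set against B3LYP-D3(BJ)/def2-SVP, B3LYP/def2-SVP//B3LYP-D3(BJ)/def2-SVP raises the barrier, counted from the separated molecules, by 5.8 kcal/mol, both in electronic energy in the gas phase. For the remaining level the calculation finds this: set against B3LYP-D3(BJ)/def2-SVP, ωB97M-V/def2-TZVP//B3LYP-D3(BJ)/def2-SVP raises the barrier, counted from the separated molecules, by 3.5 kcal/mol, both in electronic energy in the gas phase.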